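Start with what sits on the reacting atoms. In `C/N=[C:7](/N)[N:4](C)O`, C7 carries three nitrogens: a methylimino group, an amino group and N4, and N4 in turn bears a methyl group and a hydroxy group. The other partner is carbon monoxide, `[C-:9]#[O+:3]`, with C9 bonded to O3. In the product, `C/N=[C:7](/N)[C:9](=[O:3])[N:4](C)O`, C9 stands between C7 and N4, with O3 still on it. Carbon monoxide has ended up inside the old link between those two atoms. Two bonds form, C9-C7 and N4-C9, and N4-C7 breaks in the same step. C9-O3 is drawn triple in the reactant and double in the product.

At the saddle point, three of the four labelled atoms form a ring, and one of the changing bonds lies outside it. That saddle point and the minima on both sides were optimised at B3LYP-D3(BJ)/def2-SVP; every other level here is a single point on those geometries.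

How high is the climb to this saddle point, and how far apart do the numbers lie from one level to the next? Unless something else is named, an energy here is an electronic energy at B3LYP-D3(BJ)/def2-SVP in the gas phase, and a barrier is counted from the separated molecules. The calculation gives a barrier in electronic energy above the separated molecules at B3LYP-D3(BJ)/def2-SVP in the gas phase that comes to 50.6 kcal/mol. What part does the dispersion term play in that number? At B3LYP-D3(BJ)/def2-SVP, in electronic energy, the D3(BJ) dispersion term lowers the barrier, counted from the separated molecules, by 4.3 kcal/mol. With that term left off, the saddle point carries a barrier in electronic energy above the separated molecules at B3LYP/def2-SVP//B3LYP-D3(BJ)/def2-SVP in the gas phase that comes to 55.0 kcal/mol. Next come another functional and another basis set on those geometries, and the single point there has a barrier in electronic energy above the separated molecules at M06-2X/def2-TZVP//B3LYP-D3(BJ)/def2-SVP in the gas phase that comes to 61.2 kcal/mol. Set against B3LYP-D3(BJ)/def2-SVP, M06-2X/def2-TZVP//B3LYP-D3(BJ)/def2-SVP raises the barrier, counted from the separated molecules, by 10.6 kcal/mol, both in electronic energy in the gas phase.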